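`C[C:2]1=[C:7](c2cccc([N+](=O)[O-])c2)[CH2:1]C[CH2:6]1`

How high is the barrier of this step, and how does its number depend on the kind of energy, the level of theory and the medium?

The reactant is a five-membered ring with one double bond in the ring. C7, at one end of that double bond, carries the nitroaryl group, and C2, at the other end, carries the methyl group. C1 stands next to C7 and holds H1, while C6 stands next to C2 and holds H6. The reaction as drawn is `C[C:2]1=[C:7](c2cccc([N+](=O)[O-])c2)[CH2:1]C[CH2:6]1>>C[C:2]1=[CH:6]C[CH:1]=[C:7]1c1cccc([N+](=O)[O-])c1.[H][H]`.

The step drawn here, read from left to right, is a loss of dihydrogen from a five-membered ring (a 1,4-elimination across the ring).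

The H1-C1 and C6-H6 bonds break, H1-H6 forms, C7-C2 drops to a single bond, and C1-C7 and C2-C6 rise to double bonds.

The forecaster reasoned that the step would trade two carbon-hydrogen bonds for one hydrogen-hydrogen bond and one further carbon-carbon pi bond. It expected only diene conjugation to pay for that exchange. The reaction energy should therefore be clearly positive. The forecaster argued that the saddle point would lie above the product because two strong carbon-hydrogen bonds would stretch at once while the hydrogen-hydrogen bond would be only partly formed.

The level is ωB97M-V/def2-TZVP//B3LYP-D3(BJ)/def2-SVP in the gas phase, the energies are given in electronic energy and a barrier is counted from the reactant at its lowest located minimum, unless something else is named.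

The calculation finds a barrier that comes to 64.7 kcal/mol above the reactant at its lowest located minimum, in electronic energy at ωB97M-V/def2-TZVP//B3LYP-D3(BJ)/def2-SVP in the gas phase. The blind forecast of 70.0 kcal/mol for the barrier in electronic energy above the reactant at its lowest located minimum at ωB97M-V/def2-TZVP//B3LYP-D3(BJ)/def2-SVP in the gas phase turned out 5.3 kcal/mol too high.

Zero-point energy then gives a barrier that comes to 59.6 kcal/mol above the reactant at its lowest located minimum, in electronic energy with zero-point energy at ωB97M-V/def2-TZVP//B3LYP-D3(BJ)/def2-SVP in the gas phase. Next comes a barrier that comes to 59.2 kcal/mol above the reactant at its lowest located minimum, in enthalpy at ωB97M-V/def2-TZVP//B3LYP-D3(BJ)/def2-SVP in the gas phase.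

The free energy of activation is the difference in Gibbs free energy between the saddle point and the reactant, the quantity that enters the rate constant of a step.

For this step it appears as a barrier that comes to 60.0 kcal/mol above the reactant at its lowest located minimum, in free energy (harmonic, 1 atm) at ωB97M-V/def2-TZVP//B3LYP-D3(BJ)/def2-SVP in the gas phase. With the low modes treated anew and the other standard state there is a barrier that comes to 60.0 kcal/mol above the reactant at its lowest located minimum, in free energy (low modes after Grimme, 1 M) at ωB97M-V/def2-TZVP//B3LYP-D3(BJ)/def2-SVP in the gas phase.

The geometries can stay as they are while the method of the energy is exchanged. The barrier in electronic energy above the reactant at its lowest located minimum in the gas phase, always with the saddle point and the minima on both sides as optimised at B3LYP-D3(BJ)/def2-SVP, comes to 61.1 kcal/mol at B3LYP-D3(BJ)/def2-SVP, 65.9 kcal/mol at M06-2X/def2-TZVP, 61.7 kcal/mol at PBE0-D3(BJ)/def2-SVP, 66.7 kcal/mol at ωB97X-D/def2-SVP and 64.7 kcal/mol at ωB97M-V/def2-TZVP.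

Continuum solvent comes last. The barrier, counted from the reactant at its lowest located minimum, moves by 0.2 kcal/mol on the way from the gas phase into the SMD (solvation model based on density) continuum model of acetonitrile, at B3LYP-D3(BJ)/def2-SVP, in electronic energy: the two values count as about the same. Next, the barrier, counted from the reactant at its lowest located minimum, moves by 0.2 kcal/mol on the way from the gas phase into the SMD (solvation model based on density) continuum model of toluene, at B3LYP-D3(BJ)/def2-SVP, in electronic energy: the two values count as about the same.

What remains is where the step leads. The path ends with a reaction energy of 32.1 kcal/mol between the minima at the two ends of the path, in electronic energy at ωB97M-V/def2-TZVP//B3LYP-D3(BJ)/def2-SVP in the gas phase. The products, once apart, show a reaction energy of 33.4 kcal/mol between the separate, relaxed molecules of the two sides, in electronic energy at ωB97M-V/def2-TZVP//B3LYP-D3(BJ)/def2-SVP in the gas phase. The blind forecast of 28.0 kcal/mol for the reaction energy in electronic energy between the separate, relaxed molecules of the two sides at ωB97M-V/def2-TZVP//B3LYP-D3(BJ)/def2-SVP in the gas phase turned out 5.4 kcal/mol too low.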